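`N[C:5](N/[C:8](O)=[CH:9]/O)=[O:3]`

Which bonds have to be made and broken among C5, C8, C9 and O3? Read them off the drawing: `N[C:5](N/[C:8](O)=[CH:9]/O)=[O:3]>>N[C:5]12N[C:8]1(O)[CH:9](O)[O:3]2`. In this step, as in every member of its class, a carbon-carbon bond forms, a carbon-oxygen bond forms, a carbon-carbon double bond becomes a single bond and a carbon-oxygen double bond becomes a single bond; the members are steps that start from one molecule, all from a public data set and recomputed here. For the class it counts which bonds change and which of them share an atom, nothing else in the molecule; no member has more than 9 non-hydrogen atoms.

What are you looking at on the left? An open chain, a urea. C5 is its carbonyl carbon: it bears the double bond to O3, an amino group and a linking nitrogen with one hydrogen. That nitrogen also holds C8, which bears a hydroxyl group and the double bond to C9. C9 bears a second hydroxyl group and one hydrogen.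

Which atoms have to meet? C5 and C8 sit on the same nitrogen, and C5-C8 forms across it. The other new link joins O3 to C9: C9-O3 forms. C8-C9 drops to a single bond, and C5-O3 drops to a single bond. Does anything break outright? No bond does. At the saddle point, C5, C8, C9 and O3 make up a ring of four atoms.

What is new in the product? Two rings that share C5-C8: one of three atoms with the linking nitrogen, and one of four atoms with O3. C5 now bears the amino group and four single bonds in all, C8 and C9 each bear their hydroxyl group, and O3 is a ring oxygen between C5 and C9.

Counted from the minimum at the reactant end of the path: electronic energies, gas phase, geometries from B3LYP-D3(BJ)/def2-SVP throughout. -0.9 kcal/mol: by so much this step's barrier moves from B3LYP/def2-SVP, 83.6 kcal/mol, to B3LYP-D3(BJ)/def2-SVP, 82.7 kcal/mol. The class's own record, 118 steps computed alike: a median move of -0.4 kcal/mol, eight of ten from -0.9 kcal/mol to +0.4 kcal/mol: this step lies at the lower edge of that span. The class's median move is small, -0.4 kcal/mol, so it is the allowance that counts; what carries over to a next step computed alike is the barrier at B3LYP/def2-SVP plus the class's median, with an allowance of 0.8 kcal/mol, as an estimate of the barrier at B3LYP-D3(BJ)/def2-SVP: of the steps counted, eight of ten or more bear that out. Two distances for this step: 0.9 kcal/mol between its barriers at B3LYP/def2-SVP and at B3LYP-D3(BJ)/def2-SVP as they stand, 0.5 kcal/mol once the median is added (83.2 kcal/mol): the latter is within the allowance. This step is one of the 118 steps counted.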